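A: Here is the step as drawn: `c12nc(C)c(nc1[c:3]([Cl:9])c(N)c(Br)c2)-c1ccccc1.c1[c:5]([O-:6])cccc1>>c1ccccc1-c1c(nc2cc(c([c:3]([O:6][c:5]3ccccc3)c2n1)N)Br)C.[Cl-:9]`. C3 carries Cl9. One neighbour of C3 bears the amino group, and the other is a ring-fusion carbon joined to a ring nitrogen.

B: And what stands around them?

A: The substrate has two fused six-membered rings. One ring holds two nitrogens, a methyl group and a phenyl group; the other carries the amino group, chlorine and bromine, with bromine on the carbon beside the amino-bearing carbon.

B: What does the phenoxide bring?

A: O6 carries the negative charge and sits on C5 of a benzene ring.

B: Which bonds change?

A: C3-O6 forms and C3-Cl9 breaks, and chloride leaves.

A: The step is an attack of an anionic nucleophile at an aromatic carbon that carries a halogen.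

B: What is the barrier? Does its value depend on the kind of energy, or on where the count begins?

A: For the energies, values are gas-phase electronic energy, measured from the isolated molecules, unless noted. Both geometries and energies were computed with OrbMol v2, which is a neural network potential. The step has a barrier of 2.8 kcal/mol, in electronic energy, above the separate molecules. One initial conformer underlies the barrier.

B: That is the bare electronic energy. What happens on going to free energy?

A: Free energy (298 K and 1 atm, low modes treated after Grimme) in place of electronic energy lifts the barrier measured from the isolated molecules by 13.5 kcal/mol. The step then stands at a barrier of 16.3 kcal/mol, in free energy, above the separated molecules.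

B: What do low modes after Grimme mean?

A: The entropy of each vibration lies between that of a harmonic oscillator and that of a free rotor, closer to the rotor the softer the vibration, while zero-point energy and enthalpy stay harmonic.

B: From where else can the count begin?

A: The partners also form a pair, and from there the computation finds a barrier of 22.6 kcal/mol, in electronic energy, above the two partners' complex. The electronic barrier is 19.8 kcal/mol higher from the complex of both partners than from the separate molecules. The free-energy counterpart is a barrier of 22.0 kcal/mol, in free energy, above the two partners' complex.

B: Where does the step lead?

A: This step has a -18.6 kcal/mol reaction energy, in electronic energy, between the minima at either end, with the products still together as one complex (a count from the complex of the reactants, not from the isolated molecules). The potential approximates ωB97M-V with def2-TZVPD. The energy of the saddle point was lowered by three tenths of a kcal/mol, a correction fitted to DFT on like steps.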